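`COC(=O)[C:4]1=[CH:1][C@@H:3]2[C@H](C(F)(F)F)[C@H](C)[C@H:6]1[O:9][C:2]2=O`

Take the reactant as drawn and read it group by group. C4 carries the methyl ester group and stands in a double bond to C1, which bears a single hydrogen. C3 is bonded to C1, to the carbonyl carbon C2 and to the ring carbon with the trifluoromethyl group. C6 is bonded to C4, to the ring oxygen O9 and to the ring carbon with the methyl group. So C3 and C6 are the two bridgeheads, and C2 and O9 make up the bridge between them. Now the step itself: `COC(=O)[C:4]1=[CH:1][C@@H:3]2[C@H](C(F)(F)F)[C@H](C)[C@H:6]1[O:9][C:2]2=O>>COC(=O)[C:4]1=[CH:6][C@@H](C)[C@@H](C(F)(F)F)[CH:3]=[CH:1]1.O=[C:2]=[O:9]`. As drawn, from left to right, this step is a retro-Diels-Alder loss of carbon dioxide from the bicyclic adduct of a 2-pyrone and an alkene.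

What must change? Two bonds break, C3-C2 and C6-O9, and the bridge leaves as carbon dioxide. C1-C4 drops to a single bond, while C3-C1, C4-C6 and C2-O9 each rise to a double bond. The product keeps the six-membered carbon ring, with the ester group still on it.

What would you forecast from that alone? Six electrons would move around a cyclic array, so the forecaster reasoned that the path would run in one stage. The forecaster thought that the bond to the acyl carbon would be the weaker one, so C3-C2 should stretch first. The carbon-oxygen bond, polar and strong, was thought to trail it. The forecaster reasoned that forming carbon dioxide and a conjugated diene would release energy, and it judged that the transition state should lie roughly midway. The forecaster judged the height of the barrier from thermal loss of carbon dioxide in bridged rings of this kind.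

Now follow the path. Barriers are counted from the minimum at the reactant end of the path; unless something else is named they are given in electronic energy, in the gas phase, at B3LYP-D3(BJ)/def2-SVP. By bond order is meant the Wiberg bond order in the IAO basis. Keep your eye on C3-C2 and C6-O9: at 4% of the stretch of the path in which the bonds change the electronic energy at B3LYP-D3(BJ)/def2-SVP in the gas phase is 10.8 kcal/mol above the minimum at the reactant end of the path, with C3-C2 at 1.55 Å (bond order 0.90), C6-O9 at 1.63 Å (0.81).

Where does the transition state lie? The transition state lies at 52% of the stretch of the path in which the bonds change. On its position, the blind forecast that the transition state would be central holds: judged by how far the bond changes have come at the transition state, 56% on average (under 40% early, over 60% late), the transition state is central; the per cent of the stretch says where it lies on the way, which is another measure.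

Which of the two bonds moves first? The blind forecast that C3-C2 would change before C6-O9 along the path does not hold: along the path C3-C2 lags behind C6-O9. Taking each bond on its own, C6-O9 is half changed at 39% of the stretch of the path in which the bonds change, and C3-C2 is half changed at 58% of that stretch. As for the form of the path, the blind forecast that the path would run in one stage holds: along the path the bonds change in one stage.

How high is the climb? The calculation gives a barrier in electronic energy above the minimum at the reactant end of the path at ωB97M-V/def2-TZVP//B3LYP-D3(BJ)/def2-SVP in the gas phase that comes to 39.5 kcal/mol. Right beside it stands a barrier in electronic energy above the minimum at the reactant end of the path at B3LYP-D3(BJ)/def2-SVP in the gas phase that comes to 33.5 kcal/mol. The blind forecast of 31.0 kcal/mol for the barrier in electronic energy above the minimum at the reactant end of the path at B3LYP-D3(BJ)/def2-SVP in the gas phase lies 2.5 kcal/mol under the calculated value.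

Return now to C3-C2 and C6-O9: at 96% of the stretch of the path in which the bonds change the electronic energy at B3LYP-D3(BJ)/def2-SVP in the gas phase is 16.1 kcal/mol above the minimum at the reactant end of the path, with C3-C2 at 2.37 Å (bond order 0.08), C6-O9 at 2.46 Å (0.03). At 96% of that stretch the path is not yet at its end: the energy there lies 23.6 kcal/mol above the minimum at the product end of the path. The step has a reaction energy of -7.5 kcal/mol in electronic energy between the minima at the two ends of the path at B3LYP-D3(BJ)/def2-SVP in the gas phase.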